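Which bonds have to be made and broken in `CC(=O)[N-:4][N+:2](C)=[CH2:3].CC[C:6]#[CH:8]>>CC[C:6]1=[CH:8][N:4](C(C)=O)[N:2](C)[CH2:3]1`? The step drawn here, read from left to right, is a 1,3-dipolar cycloaddition of an azomethine imine to an alkyne. You have to make two bonds, C3-C6 and N4-C8. What are the partners that supply their atoms? One partner, `[CH2:3]=[N+:2](C)[N-:4]C(C)=O`, has a chain of three reacting atoms. C3 is a methylene end, double-bonded to N2; N2 carries a methyl group and the formal positive charge; N4 carries an acetyl group and the formal negative charge. The other partner, `[CH:8]#[C:6]CC`, is a terminal alkyne: C8 bears the hydrogen, and C6 bears the ethyl group. You can now see the pairing: the methylene end C3 meets the ethyl-bearing C6, and the acetyl-bearing N4 meets the terminal C8. Does any bond break outright? None does: C3-N2 drops to a single bond, and C6-C8, triple in the alkyne, becomes a double bond. What do you get? The product `CCC1=CN(C(C)=O)N(C)C1` has a new five-membered ring, and it carries no formal charges. Electronic energies in the gas phase, barriers from the separated molecules; both levels on geometries from B3LYP-D3(BJ)/def2-SVP. This step's barrier is 14.8 kcal/mol at M06-2X/def2-TZVP and 14.2 kcal/mol at ωB97M-V/def2-TZVP: it moves by -0.6 kcal/mol. Of its class 54 steps are computed alike: for them that move has a median of -0.8 kcal/mol, and eight of ten lie between -1.3 kcal/mol and -0.4 kcal/mol: this step lies inside that span. The rule to carry over to a next step of this class computed alike: barrier at M06-2X/def2-TZVP plus the class's median gives the barrier at ωB97M-V/def2-TZVP, within 0.5 kcal/mol for eight of ten or more of the steps counted. If nothing is added, this step's barrier at M06-2X/def2-TZVP is 0.6 kcal/mol off the one at ωB97M-V/def2-TZVP; with the median added the sum reads 14.0 kcal/mol and misses by 0.2 kcal/mol: within the allowance. This step is itself among the 54 steps counted.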